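Student: In `C/[C:8]([CH-:7][N+:3]#[C:1]c1ccccc1)=[N:4]\C1CC1>>C[c:8]1[cH:7][n:3][c:1](-c2ccccc2)[n:4]1C1CC1`, which bonds have to change on the way to the ring, and how high is the step?

Tutor: The bond to make is C1-N4, and the drawing marks no bond as broken. Start with its two ends. C1 carries the phenyl group and is triply bonded to N3, which bears a formal positive charge. N4 carries the cyclopropyl group and is double-bonded to C8. C7, with the formal negative charge, links N3 to C8, and C8 also holds the methyl group. The product `C[c:8]1[cH:7][n:3][c:1](-c2ccccc2)[n:4]1C1CC1` has a five-membered ring. C1-N3, C7-C8 and C8-N4 all belong to that ring once C1-N4 closes it.

The step drawn here, read from left to right, is a ring closure of a C-imidoyl nitrile ylide to an imidazole.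

So what must we ask? How close do C1 and N4 stand at the saddle point? The optimised structure has C1-N4 at 2.54 Å at the transition state, to be set beside C1-N4 at 1.39 Å at the product end of the path. How far has the bonding moved by then? Bond orders are Wiberg bond orders in the IAO basis and charges are IAO charges, at B3LYP-D3(BJ)/def2-SVP. C1-N4 has made 10% of its change in bond order at the transition state, with a C1-N4 bond order of 0.18. Along the chain, the calculation finds a C1-N3 bond order of 1.99, a C8-N4 bond order of 1.69 and a C7-C8 bond order of 1.15. Where does that place the saddle point between the two ends? The transition state is early.

Does charge shift at the two atoms of the new bond? C1 holds 0.02 e on C1 at the reactant end of the path against 0.05 e on C1 at the transition state. N4 holds -0.33 e on N4 at the reactant end of the path against -0.31 e on N4 at the transition state.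

Now, how high is the climb? The setting, unless another is named: electronic energy, PBE0-D3(BJ)/def2-SVP//B3LYP-D3(BJ)/def2-SVP, the gas phase, with a barrier measured from the reactant at its lowest located minimum. The climb comes out as a barrier of 2.1 kcal/mol at PBE0-D3(BJ)/def2-SVP//B3LYP-D3(BJ)/def2-SVP in the gas phase, in electronic energy, above the reactant at its lowest located minimum. What about a surrounding medium? The barrier, counted from the reactant at its lowest located minimum, rises by 1.2 kcal/mol on the way from the gas phase into the SMD (solvation model based on density) continuum model of acetonitrile, at B3LYP-D3(BJ)/def2-SVP, in electronic energy. And where does the step end? Reaching the product comes with a -64.9 kcal/mol reaction energy at PBE0-D3(BJ)/def2-SVP//B3LYP-D3(BJ)/def2-SVP in the gas phase, in electronic energy, between the reactant and the product, each at its lowest located minimum.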